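I keep seeing different numbers for one saddle point: what is the barrier for this ring losing sulfur dioxide?

Good question, so let us take it slowly and start from the drawing: `O=[S@:8]1[O:3][CH2:9][CH:2]=[CH:4][C@H:7]1c1ccc(Cl)cc1>>O=[S:8]=[O:3].Clc1ccc(/[CH:7]=[CH:4]/[CH:2]=[CH2:9])cc1`. C7 carries the chlorophenyl group and is bonded to S8, which also bears a doubly bonded oxygen outside the ring. O3 links S8 to the methylene carbon C9, and C2 and C4 form the double bond between C9 and C7. That makes a ring of six atoms. Reading across the arrow, C7-S8 and C9-O3 break, C4-C2 drops to a single bond, and C7-C4, C2-C9 and O3-S8 each rise to a double bond.

As drawn, from left to right, this step is a retro-hetero-Diels-Alder loss of sulfur dioxide from a sultine to a diene.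

What could one say from these structures alone? The forecaster reasoned that both breaking bonds were weak single bonds that would keep the barrier down. The forecaster expected the aryl group on C7 to conjugate with the new double bond and to lower the barrier and the reaction energy. The forecaster judged that the two lost single bonds would be roughly balanced by the extra double bond and the strong sulfur-oxygen double bonds of free sulfur dioxide. The forecaster concluded with a value for the barrier and an uphill reaction energy.

Now we need a convention for the numbers. Unless something else is named, an energy here is an electronic energy at ωB97M-V/def2-TZVP on geometries from B3LYP-D3(BJ)/def2-SVP in the gas phase, and a barrier is counted from the reactant at its lowest located minimum. For this ring, the calculation gives a 24.0 kcal/mol barrier in electronic energy above the reactant at its lowest located minimum at ωB97M-V/def2-TZVP//B3LYP-D3(BJ)/def2-SVP in the gas phase. Concerning the height of that climb, the blind forecast of 21.0 kcal/mol for the barrier in electronic energy above the reactant at its lowest located minimum at ωB97M-V/def2-TZVP//B3LYP-D3(BJ)/def2-SVP in the gas phase lies 3.0 kcal/mol under the calculated value.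

Now walk along the kinds of energy, starting from this bare electronic value. Zero-point energy is the vibrational energy that a molecule keeps even in its lowest state. With that term included, the saddle point stands at a 22.2 kcal/mol barrier in electronic energy with zero-point energy above the reactant at its lowest located minimum at ωB97M-V/def2-TZVP//B3LYP-D3(BJ)/def2-SVP in the gas phase. Enthalpy comes next, with a 22.4 kcal/mol barrier in enthalpy above the reactant at its lowest located minimum at ωB97M-V/def2-TZVP//B3LYP-D3(BJ)/def2-SVP in the gas phase. For free energy, the saddle point carries a 21.7 kcal/mol barrier in free energy (harmonic, 1 atm) above the reactant at its lowest located minimum at ωB97M-V/def2-TZVP//B3LYP-D3(BJ)/def2-SVP in the gas phase. Treating the low modes after Grimme, the calculation has a 21.8 kcal/mol barrier in free energy (low modes after Grimme, 1 atm) above the reactant at its lowest located minimum at ωB97M-V/def2-TZVP//B3LYP-D3(BJ)/def2-SVP in the gas phase. Changing the standard state, the harmonic treatment reaches a 21.7 kcal/mol barrier in free energy (harmonic, 1 M) above the reactant at its lowest located minimum at ωB97M-V/def2-TZVP//B3LYP-D3(BJ)/def2-SVP in the gas phase. The Grimme treatment in that standard state reaches a 21.8 kcal/mol barrier in free energy (low modes after Grimme, 1 M) above the reactant at its lowest located minimum at ωB97M-V/def2-TZVP//B3LYP-D3(BJ)/def2-SVP in the gas phase.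

Next, from where do we count? Beside the lowest minimum of the reactant there is a second zero, the end of the path itself. That count comes to a 24.0 kcal/mol barrier in electronic energy above the minimum at the reactant end of the path at ωB97M-V/def2-TZVP//B3LYP-D3(BJ)/def2-SVP in the gas phase.

Finally, where does the step lead? The path closes with a reaction energy of 3.9 kcal/mol in electronic energy between the minima at the two ends of the path at ωB97M-V/def2-TZVP//B3LYP-D3(BJ)/def2-SVP in the gas phase. The geometry method gives a reaction energy of 5.9 kcal/mol in electronic energy between the minima at the two ends of the path at B3LYP-D3(BJ)/def2-SVP in the gas phase. The separate molecules show a reaction energy of 6.4 kcal/mol in electronic energy between the separate, relaxed molecules of the two sides at ωB97M-V/def2-TZVP//B3LYP-D3(BJ)/def2-SVP in the gas phase. The blind forecast of 3.0 kcal/mol for the reaction energy in electronic energy between the separate, relaxed molecules of the two sides at ωB97M-V/def2-TZVP//B3LYP-D3(BJ)/def2-SVP in the gas phase lies 3.4 kcal/mol under the calculated value.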